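What a forecaster could see was the drawn step and the bonds marked as changing; what it could not see was any number from the calculation. The step as drawn is `CC[CH:9]=[N+:5]=[N-:6].O=[N+]([O-])c1cccc(C[C:3]#[CH:7])c1>>CC[C@@H:9]1[N:5]=[N:6][C:3](Cc2cccc([N+](=O)[O-])c2)=[CH:7]1`. The step drawn here, read from left to right, is a 1,3-dipolar cycloaddition of a diazo compound to an alkyne. Partner A is `CC[CH:9]=[N+:5]=[N-:6]`, which bears N5, N6 and C9, and partner B is `[CH:7]#[C:3]Cc1cccc([N+](=O)[O-])c1`, which bears C3 and C7. In partner A, C9 carries an ethyl group and one hydrogen and is joined to N5, which is joined to the terminal nitrogen N6. In partner B, C7 is the terminal carbon of the triple bond and bears one hydrogen. C3 is the inner carbon of that bond, and it carries a methylene group attached to a benzene ring with a nitro group. The bonds C9-C7 and N6-C3 form, and a ring of five atoms closes: C9, N5, N6, C3 and C7. C9-N5 drops to a single bond, and C7-C3 is drawn as a double bond in the product.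

From these structures the forecaster reasoned that C9 would be the nucleophilic end of the dipole and that N6 would be its electrophilic end. The forecaster judged the alkyne to be essentially unactivated, since it expected the benzylic arm on C3 to be neither strongly withdrawing nor conjugated with the triple bond. The nitro group was thought to have only a minor inductive effect on C3 and C7 across the methylene group. The ethyl group on C9 was thought to raise the nucleophilic character of that end slightly. The forecaster inferred its figure for the barrier above the complex of the two partners from this picture of an unactivated alkyne. The forecaster expected the C9-C7 contact to form earlier, since it would pair the most nucleophilic atom of the dipole with the less hindered alkyne carbon. The N6-C3 contact should lag and should be noticeably longer at the transition state. Bond formation was expected to be still incomplete at the transition state and the alkyne should have only begun to bend, so the transition state should be early.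

In the calculation, the path runs in one stage. The saddle point on that path has C9-C7 at 2.21 Å at the transition state. The forecast of 2.22 Å for C9-C7 came out 0.01 Å too long, which counts as a hit. At N6 the optimised structure has N6-C3 at 2.39 Å. The forecast of 2.45 Å for N6-C3 came out 0.06 Å too long, which counts as a hit. The closed ring has C9-C7 at 1.49 Å at the product end of the path and N6-C3 at 1.44 Å.

How far have the bonds come at the saddle point? Charges are IAO charges and bond orders are Wiberg bond orders in the IAO basis, at B3LYP-D3(BJ)/def2-SVP. On that scale the two new contacts show a bond order of 0.32 for C9-C7 at the transition state and a bond order of 0.23 for N6-C3. The bonds already present in the partners stand at a bond order of 1.31 for C9-N5, a bond order of 2.57 for C7-C3 and a bond order of 2.28 for N5-N6. Charge has also moved between the partners: partner A has given up 0.11 e of charge at the transition state, and partner B has taken up 0.11 e of charge at the transition state. C9-C7 stands at 31% of its change in bond order at the transition state, and N6-C3 stands at 21% of its change in bond order. The two forming bonds have made 26% of their change in bond order on average. The blind forecast that the transition state would be early holds: the saddle point is early.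

What remains is the energy of the step. Energies are given in electronic energy at ωB97M-V/def2-TZVP//B3LYP-D3(BJ)/def2-SVP in the gas phase and a barrier is counted from the complex of the two partners, unless something else is named. The overall step comes with a reaction energy of -52.9 kcal/mol at ωB97M-V/def2-TZVP//B3LYP-D3(BJ)/def2-SVP in the gas phase, in electronic energy, between the minima at the two ends of the path. Both partners must change shape on the way to the saddle point, and the electronic distortion energy of partner A at B3LYP-D3(BJ)/def2-SVP in the gas phase, 15.6 kcal/mol, is larger than that of partner B, 8.9 kcal/mol. The 15.6 kcal/mol of electronic energy to distort partner A, the 8.9 kcal/mol of electronic energy to distort partner B and the electronic interaction energy of -16.1 kcal/mol between them add up to the barrier of 8.4 kcal/mol in electronic energy above the separated molecules at B3LYP-D3(BJ)/def2-SVP in the gas phase. The calculation then arrives at a barrier of 19.5 kcal/mol at ωB97M-V/def2-TZVP//B3LYP-D3(BJ)/def2-SVP in the gas phase, in electronic energy, above the complex of the two partners. The blind forecast of 16.5 kcal/mol for the barrier in electronic energy above the complex of the two partners at ωB97M-V/def2-TZVP//B3LYP-D3(BJ)/def2-SVP in the gas phase came out 3.0 kcal/mol too low.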